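A: The forecaster saw the structures, the two bonds that change, the level, the medium and what was asked, and it saw no number of the calculation. Here is the step as drawn: `[CH2:4](CCC[N:7]([C@@H]1CC(N(c2ccc(N3C(C[C@H](C3=O)N[C@H]3C(NCCCC3)=O)=O)cc2)C1=O)=O)[C@H]1C(NCCCC1)=O)[Br:9]>>C1(N(C(C[C@H]1N[C@H]1C(NCCCC1)=O)=O)c1ccc(N2C(C[C@H](C2=O)[N+:7]2(CCC[CH2:4]2)[C@H]2C(=O)NCCCC2)=O)cc1)=O.[Br-:9]`

B: What does the drawing itself offer?

A: What happens here is a displacement of bromide by an amine of the same chain, which closes a ring. In the reactant N7 is bonded to two ring carbons and to a chain of four carbons. C4 is the chain's terminal carbon and bears Br9. N7-C4 forms and C4-Br9 breaks, and in the product N7 bears a formal positive charge.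

B: What did the forecaster make of that charge?

A: It reasoned that two neutral groups would become a cation and an anion. It argued that only the attraction within the ion pair and the polarizable molecule would pay for that separation. It pictured a late transition state with much of the charge developed.

B: And the nucleophile?

A: The forecaster judged N7 a poor nucleophile. It reasoned that the two neighbouring carbonyl groups would draw electron density away. It expected the ring closure to help, and it thought that internal stabilization of the bromide would help as well. It concluded that these effects would roughly balance.

B: And the two bonds?

A: It expected C4-Br9 to be stretched beyond its normal length. It reasoned that N7-C4 should be fairly advanced, and it thought that the groups on N7 would keep that bond from getting any shorter.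

B: Now the calculation. What kind of numbers are these?

A: The neural network potential OrbMol v2 provided both energies and geometries. Counting starts at the minimum on the reactant side, in gas-phase electronic energy, if nothing else is said.

B: What about the energies?

A: The balance of the step is a 4.0 kcal/mol reaction energy from the first minimum to the last, where the products remain together as an ion pair. This step carries a 32.0 kcal/mol barrier. The blind forecast of 25.0 kcal/mol for the barrier came out 7.0 kcal/mol too low. The path started from a single starting conformer.

B: How far have the bonds changed at the saddle point?

A: Bond orders are Wiberg's, taken from GFN2-xTB. The optimised structure shows an N7-C4 bond order of 0.38 at the saddle and a C4-Br9 bond order of 0.50.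

B: Give me the distances for N7-C4.

A: The computed structures have N7-C4 measuring 1.54 Å at the product end of the path and N7-C4 at 1.96 Å at the transition state. The guess of 2.05 Å for N7-C4 lay 0.09 Å too long.

B: And C4-Br9?

A: Here the computation returns a C4-Br9 length of 1.95 Å in the path's first minimum and C4-Br9 at 2.54 Å at the saddle. The guess of 2.50 Å for C4-Br9 turned out 0.04 Å too short. The potential was trained to match ωB97M-V/def2-TZVPD. The reaction energy is uphill only because nothing solvates the ions in the gas phase: in a polar solvent such a ring closure runs downhill, to the ammonium salt.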